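`C1CC1[N+:7](=[CH2:1])[O-:3].C1C[CH:8]=[CH:6]1`

The dipole has N7 as its middle atom, formally positive and bearing a cyclopropyl ring, with the methylene end C1 on one side and the formally negative oxygen O3 on the other. The alkene carbons C6 and C8 each carry one hydrogen and belong to a four-membered ring. The step as drawn is `C1CC1[N+:7](=[CH2:1])[O-:3].C1C[CH:8]=[CH:6]1>>C1CC1[N:7]1[CH2:1][C@@H:6]2CC[C@@H:8]2[O:3]1`. The step drawn here, read from left to right, is a 1,3-dipolar cycloaddition of a nitrone to an alkene.

Two bonds form: C1-C6 links the carbon end of the dipole to one alkene carbon, and O3-C8 links the oxygen end to the other. C1-N7 drops to a single bond, and C6-C8 drops to a single bond. The product carries no formal charges, and its new five-membered ring, made of N7, C1, C6, C8 and O3, shares the C6-C8 edge with the four-membered ring. At the saddle point the reacting atoms form a ring of five atoms, and the shape is exo.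

The saddle point and the minima on both sides were optimised at B3LYP-D3(BJ)/def2-SVP. Single points on those geometries then use B3LYP-D3(BJ)/def2-TZVP and ωB97X-D/def2-TZVP, in that order. How high is the barrier at each of these three levels, and how far apart do the values lie? Unless the sentence names something else, read every energy as electronic energy at B3LYP-D3(BJ)/def2-SVP in the gas phase and every barrier as measured from the separated molecules. For the level of the geometries, the calculation finds a barrier of 6.4 kcal/mol in electronic energy above the separated molecules at B3LYP-D3(BJ)/def2-SVP in the gas phase. The first single point yields a barrier of 10.9 kcal/mol in electronic energy above the separated molecules at B3LYP-D3(BJ)/def2-TZVP//B3LYP-D3(BJ)/def2-SVP in the gas phase. The second single point yields a barrier of 12.9 kcal/mol in electronic energy above the separated molecules at ωB97X-D/def2-TZVP//B3LYP-D3(BJ)/def2-SVP in the gas phase.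

What do the same three levels give for the two ends of the step? The starting value is a reaction energy that comes to -40.4 kcal/mol in electronic energy between the separate, relaxed molecules of the two sides at B3LYP-D3(BJ)/def2-SVP in the gas phase. Next comes a reaction energy that comes to -34.1 kcal/mol in electronic energy between the separate, relaxed molecules of the two sides at B3LYP-D3(BJ)/def2-TZVP//B3LYP-D3(BJ)/def2-SVP in the gas phase. The remaining single point gives a reaction energy that comes to -40.8 kcal/mol in electronic energy between the separate, relaxed molecules of the two sides at ωB97X-D/def2-TZVP//B3LYP-D3(BJ)/def2-SVP in the gas phase.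

How far does each single-point barrier lie from the barrier at the level of the geometries? For the first single point, set against B3LYP-D3(BJ)/def2-SVP, B3LYP-D3(BJ)/def2-TZVP//B3LYP-D3(BJ)/def2-SVP raises the barrier, counted from the separated molecules, by 4.5 kcal/mol; both barriers are in electronic energy in the gas phase. For the second, set against B3LYP-D3(BJ)/def2-SVP, ωB97X-D/def2-TZVP//B3LYP-D3(BJ)/def2-SVP raises the barrier, counted from the separated molecules, by 6.5 kcal/mol; both barriers are in electronic energy in the gas phase.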